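The forecaster could see the structures, the bonds that change, the level and the medium. It could see no number of the calculation. Here is the reaction as it stood in front of it: `CC[C:9]#[N+:2][CH2-:8].CCC[C:1](C)=[CH2:4]>>CCC[C@:1]1(C)[CH2:8][N:2]=[C:9](CC)[CH2:4]1`.

As drawn, from left to right, this step is a 1,3-dipolar cycloaddition of a nitrile ylide to an alkene. Partner A is `[CH2-:8][N+:2]#[C:9]CC`, which bears N2, C8 and C9, and partner B is `[CH2:4]=[C:1](C)CCC`, which bears C1 and C4.

I read the atoms off first. In partner A, C9 carries an ethyl group and is joined to N2. N2 is joined to C8, a methylene end. N2 has a formal plus charge and C8 a formal minus charge. Partner B has a double bond between C1 and C4. C1 bears a methyl group and a propyl group, and C4 is a bare methylene end. Two bonds must form: C9-C4 and C8-C1. C4-C1 drops to a single bond, and N2-C9 drops from a triple to a double bond. The product has a five-membered ring.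

Now the forecaster's line of thought. The forecaster pictured C8 as a carbon with a high-lying filled orbital. It reasoned that C8 would donate into the alkene. The forecaster judged the alkene to be unactivated, so it expected a moderate electronic match. It argued that this pairing would put C8 on the fully substituted end of the alkene. The forecaster thought that end orbitally less favorable, and it expected the barrier to be raised somewhat. It expected C8-C1 to stay long because the approach of C8 to C1 would be disfavored. It expected C9-C4 to develop further at the open methylene end. The forecaster reasoned that the step should be strongly exothermic. It concluded that this and the long forming bonds would make the transition state early.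

I turn to the calculation now. Energies are given in electronic energy at ωB97M-V/def2-TZVP//B3LYP-D3(BJ)/def2-SVP in the gas phase and a barrier is counted from the separated molecules, unless something else is named.

What stands at the frontier of each partner? The filled orbitals come out as the HOMO of partner A at -5.3 eV at B3LYP-D3(BJ)/def2-SVP and the HOMO of partner B at -6.7 eV at B3LYP-D3(BJ)/def2-SVP. On the empty side I take the LUMO of partner A at -0.1 eV at B3LYP-D3(BJ)/def2-SVP and the LUMO of partner B at 0.5 eV at B3LYP-D3(BJ)/def2-SVP. Which pairing of the two stands closer? The gap from the HOMO of partner A to the LUMO of partner B at B3LYP-D3(BJ)/def2-SVP, 5.8 eV, is smaller than the gap from the HOMO of partner B to the LUMO of partner A at B3LYP-D3(BJ)/def2-SVP, 6.6 eV.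

I fix the overall energy next. The whole step carries a -76.9 kcal/mol reaction energy at ωB97M-V/def2-TZVP//B3LYP-D3(BJ)/def2-SVP in the gas phase, in electronic energy, between the separate, relaxed molecules of the two sides.

Then the climb. I split it into what each partner pays and what the two get back. The 11.0 kcal/mol of electronic energy to distort partner A, the 5.9 kcal/mol of electronic energy to distort partner B and the electronic interaction energy of -10.4 kcal/mol between them add up to the barrier of 6.5 kcal/mol in electronic energy above the separated molecules at B3LYP-D3(BJ)/def2-SVP in the gas phase. Between the two partners, the electronic distortion energy of partner B at B3LYP-D3(BJ)/def2-SVP in the gas phase, 5.9 kcal/mol, is smaller than that of partner A, 11.0 kcal/mol.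

I commit to one height now. The number I carry forward is a 9.5 kcal/mol barrier at ωB97M-V/def2-TZVP//B3LYP-D3(BJ)/def2-SVP in the gas phase, in electronic energy, above the separated molecules. The blind forecast of 12.0 kcal/mol for the barrier in electronic energy above the separated molecules at ωB97M-V/def2-TZVP//B3LYP-D3(BJ)/def2-SVP in the gas phase was 2.5 kcal/mol too high.

Next I stand at the saddle point and look at the distances. The optimised structure has C9-C4 at 2.41 Å at the transition state. The forecast of 2.25 Å for C9-C4 was 0.16 Å too short.

The other new bond comes next. Here the structure has C8-C1 at 2.52 Å. For C8-C1, the forecast of 2.45 Å for C8-C1 was 0.07 Å too short, which counts as a hit. Side by side, C9-C4 at the transition state, 2.41 Å, is shorter than C8-C1, 2.52 Å. For scale, I note C9-C4 at 1.52 Å at the product end of the path and C8-C1 at 1.56 Å.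

Distance is one measure. Bond order is another. The charges are IAO charges and the bond orders are of Wiberg's kind, in the IAO basis, at B3LYP-D3(BJ)/def2-SVP.

The saddle point holds a C9-C4 bond order of 0.24 at the transition state and a C8-C1 bond order of 0.22. The bonds inside the partners show a C4-C1 bond order of 1.66 and a C8-N2 bond order of 1.43.

How far have the new bonds come? Bond by bond, C9-C4 stands at 24% of its change in bond order, and C8-C1 stands at 23% of its change in bond order. The two forming bonds have made 24% of their change in bond order on average. On pace, C9-C4 and C8-C1 are about equally far along at the transition state. Over the whole path, along the path the bonds change in one stage.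

As for the look of the saddle point, the blind forecast that the transition state would be early holds: the transition state is early.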